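At the reactant end of the path the sultine ring stands closed, and the reaction as drawn is `O=[S@@:8]1[CH2:9][C:1](c2cccc(Cl)c2)=[CH:2][CH2:3][O:5]1>>O=[S:8]=[O:5].Clc1cccc([C:1](=[CH2:9])[CH:2]=[CH2:3])c1`.

As drawn, from left to right, this step is a retro-hetero-Diels-Alder loss of sulfur dioxide from a sultine to a diene.

Walk round the ring of six atoms on the left side. S8 carries its exocyclic oxygen and is bonded to C9 and to O5. C9 is a methylene group joined to C1. C1 bears the chlorophenyl group and is double-bonded to C2. C2 is joined to the methylene group C3, and C3 is bonded to O5, which closes the ring.

The right side of the drawing shows two separate molecules, so the ring has to lose two of its bonds. C9-S8 breaks, and C3-O5 breaks. O5 stays on S8, and O5-S8 rises to a double bond in the sulfur dioxide. The four carbons C9, C1, C2 and C3 stay linked as a chain: C9-C1 rises to a double bond, C2-C3 rises to a double bond, and C1-C2 drops to a single bond. The chlorophenyl group stays on C1 throughout.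

What remains open lies in the energy along the path and in the two breaking bonds. The level is B3LYP-D3(BJ)/def2-SVP in the gas phase and the energies are given in electronic energy, unless something else is named; a barrier is counted from the minimum at the reactant end of the path. The transition state computed for this step is the exo one; the endo one lies lower in energy. Charges are IAO charges and bond orders are Wiberg bond orders in the IAO basis.

Start the walk with the bonds C9-S8 and C3-O5: at 1% of the stretch of the path in which the bonds change the electronic energy at B3LYP-D3(BJ)/def2-SVP in the gas phase is 2.7 kcal/mol above the minimum at the reactant end of the path, with C9-S8 at 2.00 Å (bond order 0.75), C3-O5 at 1.47 Å (0.89).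

How high does the path climb? In the calculation the climb comes out as a barrier of 18.2 kcal/mol in electronic energy above the minimum at the reactant end of the path at B3LYP-D3(BJ)/def2-SVP in the gas phase. Beside it stands a barrier of 23.0 kcal/mol in electronic energy above the minimum at the reactant end of the path at ωB97M-V/def2-TZVP//B3LYP-D3(BJ)/def2-SVP in the gas phase.

Where on the stretch does the summit lie? The transition state comes at 41% of the stretch of the path in which the bonds change.

How far have the two breaking bonds come at that summit? The two breaking bonds have made 55% of their change in bond order at the transition state, on average: by that measure (under 40% early, over 60% late) it is central; where it lies on the way, in per cent of the stretch, is another measure. The path has a single stage.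

Then look again at the pairs C9 and S8, C3 and O5: at 97% of the stretch of the path in which the bonds change the electronic energy at B3LYP-D3(BJ)/def2-SVP in the gas phase is 9.7 kcal/mol above the minimum at the reactant end of the path, with C9-S8 at 2.71 Å (bond order 0.11), C3-O5 at 2.65 Å (0.05).

At 97% of that stretch the path is not yet at its end: the energy there lies 2.1 kcal/mol above the minimum at the product end of the path. The step carries a 7.6 kcal/mol reaction energy in electronic energy between the minima at the two ends of the path at B3LYP-D3(BJ)/def2-SVP in the gas phase.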